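Which bonds have to be made and broken in `COC[CH2:7][CH2:1][O:4][C:5](SC)=[S:9]>>COC[CH:7]=[CH2:1].CS[C:5](=[O:4])[SH:9]`? H7-S9 forms. H7-C7 breaks. C1-O4 breaks. As drawn, from left to right, this step is a Chugaev elimination.

What does the reactant look like at these atoms? It is one open chain with no ring. A methoxy group stands at one end and is joined to a methylene carbon, which is joined to C7. C7 bears two hydrogens, and one of them is H7. C7 is bonded to C1, a methylene carbon that carries O4. O4 links the chain to C5, the central carbon of the dithiocarbonate group. C5 bears S9 through a double bond and a methylthio group through a single bond.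

Which atoms take part in the hydrogen transfer? H7 passes from C7 to S9. The atoms between these two ends are C1, O4 and C5, and H7 links the ends. At the saddle point the reacting atoms form a ring of six atoms: H7, C7, C1, O4, C5 and S9.

What becomes of the bonds that stay? C7-C1 rises to a double bond. O4-C5 rises to a double bond, and C5-S9 drops to a single bond.

What is new in the products? The chain leaves as the alkene `[CH2:1]=[CH:7]COC`, where C1 is a terminal methylene and C7 bears one hydrogen and the methoxymethyl group. The other product is `CS[C:5](=[O:4])[SH:9]`, where O4 is a carbonyl oxygen on C5 and S9 is a thiol sulfur bearing the former H7.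

The geometries come from B3LYP-D3(BJ)/def2-SVP; the barriers, electronic energies in the gas phase, count from the reactant at its lowest located minimum. Between B3LYP-D3(BJ)/def2-SVP and B3LYP-D3(BJ)/def2-TZVP this step's barrier moves by -2.0 kcal/mol: from 41.4 kcal/mol to 39.4 kcal/mol. Eight of ten of the 73 steps of its class computed alike show a move between -2.3 kcal/mol and -0.9 kcal/mol, with a median of -1.6 kcal/mol: this step lies inside that span. Add the class's median to a barrier at B3LYP-D3(BJ)/def2-SVP: in eight of ten or more of these steps the sum lay within 0.7 kcal/mol of the barrier at B3LYP-D3(BJ)/def2-TZVP; on a next step of the class allow for as much. This step's own sum, 39.8 kcal/mol, misses its barrier at B3LYP-D3(BJ)/def2-TZVP by 0.4 kcal/mol: within the allowance; with nothing added the two barriers lie 2.0 kcal/mol apart; this step is itself among the 73 steps counted.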